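The same connections stand on either side of this step, and the drawing serves start and end alike: `[NH:5]([C:8]([c:2]1[nH:1]ncc1[N+]([O-:9])=O)=[O:4])[c:7]1cc(-c2ccccc2)ccn1`. A pyrazole ring carries the amide: N1 bears H1, C2 beside it bears the carbonyl carbon C8, and the ring carbon on the other side of C2 bears a nitro group that includes O9. C8 bears O4 and N5; N5 bears H5 and C7, and C7 belongs to a pyridine ring that also carries a phenyl group. The motion is a turn around the bond from carbon to nitrogen of an N-aryl amide. C8-N5 is that bond, flanked by O4 and the pyrazole ring at C8 and by H5 and the pyridine ring at N5. A neural network potential named OrbMol v2 provided the energies and structures. The drawing leaves several matters open. Which group on N5 lies beside O4 at each end? Does the bond C8-N5 keep its length, and does N5 keep its shape during the turn? Do the rings at each end of the amide stay in place? What becomes of the contacts between H5 and O9 and between H1 and O4?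

The torsions settle the first of these. C7 and H5 trade places: C7 is on the side of O4 before the turn, H5 after the turn. The torsion angle O4-C8-N5-H5 moves from about 180° through 79° at the saddle to about 10°. The torsion angle O4-C8-N5-C7 moves from about 0° through -55° at the saddle point to about -165°. At the saddle point both groups on N5 lean toward O4, one on each face of the carbonyl plane. Within the amide itself, the bond lengths and the geometry at nitrogen read as follows. Before the turn C8-N5 is 1.35 Å, at the saddle point 1.45 Å, after the turn 1.36 Å. Before the turn C8-O4 is 1.21 Å, at the saddle point 1.19 Å, after the turn 1.22 Å. The angle sum at N5 reads about 340° in the transition structure, against 360° before the turn and 360° after the turn. Turning to the neighbours of the amide: the group joined through N5-C7 turns as well, and the group joined through C8-C2 turns as well. At the transition state the departure from flat about C8-C2 comes to about 35°; it is about 0° before the turn and about 35° after the turn. The contacts across the molecule complete the picture of the shape. The distance H5···O9 runs from 1.8 Å before the turn to 4.4 Å at the saddle and to 3.7 Å after the turn. H1···O4 is 3.8 Å at the saddle, against 2.3 Å before the turn and 2.6 Å after the turn. OrbMol v2 approximates ωB97M-V/def2-TZVPD. The energies along the path follow from that same model. The zero is the first minimum, in gas-phase electronic energy. The forward direction requires a climb of 16.7 kcal/mol to the saddle point. The path began from one initial conformer. The end lies 1.3 kcal/mol above the start, leaving a barrier of 15.4 kcal/mol for the way back. Just one of the two ways over the top was calculated.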